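Student: Where along the path does the hydrogen go across in `C[C:9](=O)[O:8][CH:1](O)O>>C[CH:9]=O.O[C:1](O)=[O:8]`, and how high is the climb?

Start with what stands on the reacting atoms in `C[C:9](=O)[O:8][CH:1](O)O`. C1 carries two hydroxyl groups, the hydrogen H1 and the oxygen O8. O8 is the bridge to C9, and C9 bears a methyl group and a carbonyl oxygen. The products are `C[CH:9]=O` and `[O:8]=[C:1](O)O`. To get there, C9-H1 forms, H1-C1 breaks and C9-O8 breaks. C1-O8 rises to a double bond as drawn. The reacting atoms H1, C1, O8 and C9 close a ring of four atoms at the transition state.

A forecaster who saw only the structures went through this as follows. The forecaster reasoned that three oxygens on C1 would push H1 off as a hydride. It reasoned that the carbonyl group should make C9 ready to take that hydride. The forecaster thought a four-membered ring would be costly, and it thought the willing partners and stable products would moderate the barrier. On the sequence, the forecaster expected H1 to leave C1 while C9-O8 was still intact, and it expected the carbon-oxygen cleavage to be completed only once C9 had become tetrahedral. The forecaster concluded that the path would run in two stages through a single transition state. The forecaster judged that the energy release should be offset by the cost of the ring, so it expected a central transition state.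

Now walk the path itself. Two conventions are needed on the way: barriers are counted from the minimum at the reactant end of the path; unless something else is named they are given in electronic energy, in the gas phase, at B3LYP-D3(BJ)/def2-SVP, and bond orders are Wiberg bond orders in the IAO basis.

The place to look at is the top of the path, where H1 stands between its two carbons: at 54% of the stretch of the path in which the bonds change the electronic energy at B3LYP-D3(BJ)/def2-SVP in the gas phase is 60.6 kcal/mol above the minimum at the reactant end of the path, with C9-H1 at 1.38 Å (bond order 0.44), H1-C1 at 1.47 Å (0.36), C9-O8 at 1.62 Å (0.60). As for the saddle point, the transition state comes at 54% of the stretch of the path in which the bonds change. For the two bonds at C9 there, at the transition state, C9-H1 and C9-O8 are about equally far along. On its position, the blind forecast that the transition state would be central holds: judged by how far the bond changes have come, the transition state is central.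

You asked how high the climb is. The optimised structures yield a barrier in electronic energy above the minimum at the reactant end of the path at B3LYP-D3(BJ)/def2-SVP in the gas phase that comes to 60.6 kcal/mol. A second level on the same geometries returns a barrier in electronic energy above the minimum at the reactant end of the path at ωB97M-V/def2-TZVP//B3LYP-D3(BJ)/def2-SVP in the gas phase that comes to 62.2 kcal/mol. The blind forecast of 38.0 kcal/mol for the barrier in electronic energy above the minimum at the reactant end of the path at B3LYP-D3(BJ)/def2-SVP in the gas phase lies 22.6 kcal/mol under the calculated value.

Next comes the question of when each bond makes its change. For the bond to the departing hydrogen, H1-C1 reaches half of its change at 50% of the stretch of the path in which the bonds change. For the new bond, C9-H1 reaches half of its change at 54% of that stretch, and for the bridge, C9-O8 reaches half of its change at 56% of that stretch. As to the sequence of the two breaking bonds, the blind forecast that H1-C1 would change before C9-O8 along the path has the numbers leaning in its favour: they put H1-C1 ahead, though not by enough on every measure for a firm call. Concerning the shape of the path: the forecast that the path would run in two stages does not hold: the path has a single stage.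

Finally go to the product end and look at what is left between the two fragments, above all between C9 and O8: at 96% of the stretch of the path in which the bonds change the electronic energy at B3LYP-D3(BJ)/def2-SVP in the gas phase is 25.1 kcal/mol above the minimum at the reactant end of the path, with C9-H1 at 1.13 Å (bond order 0.87), H1-C1 at 2.08 Å (0.01), C9-O8 at 1.96 Å (0.18).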